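Start with the ring of atoms in which the bonds change, and to find it, read the reaction as drawn: `C[C@H:1]([CH2:9]C#N)[O:5][CH:6]=[O:2]>>C/[CH:1]=[CH:9]/C#N.[O:5]=[CH:6][OH:2]`. As drawn, from left to right, this step is an ester pyrolysis (syn elimination of an acid from a carboxylic or carbonic ester).

What are you looking at? On the left stands one molecule, `C[C@H](CC#N)OC=O`, a formate ester of a secondary alcohol whose carbon chain ends in a cyano group. On the right stand two molecules: `C/C=C/C#N`, a nitrile with a carbon-carbon double bond, and `O=CO`, formic acid.

Which atoms make up the ring? Go round it with me: H9, O2, C6, O5, C1, C9, and back to H9. At the saddle point these six reacting atoms form the ring. Notice that the hydrogen H9 starts on carbon, on C9, and ends on oxygen, on O2, the carbonyl oxygen of the ester.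

Now take the bonds one by one. Which bonds are lost? H9-C9 breaks, and C1-O5 breaks. Which bond is new? H9-O2 forms. Three more bonds in the ring change their order. C9-C1 rises to a double bond, and that is the double bond of the nitrile product. O5-C6 rises to a double bond, and C6-O2 drops to a single bond. The two oxygens therefore trade roles: in the acid, O5 is the carbonyl oxygen and O2 is the hydroxyl oxygen that carries the former H9.

What else do the reacting atoms carry? C1 bears a methyl group and one hydrogen, and as drawn it is a stereocentre. C9 bears the cyano group and, beside H9, one further hydrogen. The cyano group thus sits directly on the carbon that gives up H9, and the methyl group sits on the carbon that gives up O5. C6 bears one hydrogen and, beyond that, only its two oxygens. In the nitrile product the stereocentre at C1 is gone, and the methyl and cyano groups stand trans across the double bond, as drawn.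

How far along its path does the saddle point of this step lie?

How far a bond has come means the share that it has made of its change in Wiberg bond order between the path's two ends; energies are electronic, at B3LYP-D3(BJ)/def2-SVP, in the gas phase, counted from the minimum at the reactant end of the path. 39.9 kcal/mol up to the saddle point, +9.6 kcal/mol from end to end of the path. At the saddle point H9-O2 measures 1.22 Å (bond order 0.44), H9-C9 measures 1.41 Å (bond order 0.39) and C1-O5 measures 1.89 Å (bond order 0.45). The 208 steps of its class, computed alike, have a median of 53% for how far the three forming and breaking bonds have come at the saddle point, and eight of ten lie between 50% and 55%; here it is 54% on the mean: this step lies at the upper edge of that span, within a point of its end. Of these steps the half with a reaction energy of +8.8 kcal/mol or under has its saddle points at a median of 52%, the other half at 53%: within a point of each other: in this class the two halves do not part; this step is of the more uphill half. Its class beside two others computed alike, in the order of their median reaction energies; each gives that median and the median of how far the bonds have come at the saddle points: 342 steps of the kind an intramolecular Diels-Alder reaction: -36.4 kcal/mol, 35%; 151 steps of the kind a transfer of two hydrogens from an amine borane to a carbonyl group: -16.4 kcal/mol, 38%; this step's own class, 208 steps: +8.8 kcal/mol, 53%. On a next step of this step's class allow for 3 points to either side of the class's median: eight of ten or more of its steps lie within that.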